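Start where the two molecules still stand apart as drawn. One is the nitrone `C/[CH:3]=[N+:4](/C)[O-:2]`, with a formal negative charge on O2, a formal positive charge on N4, and a double bond from N4 to C3. The other is the nitroalkene `C[C:9]([N+](=O)[O-])=[CH2:7]`, in which C9 carries a methyl group and the nitro group, while C7 is a plain methylene end. The product is `C[C@@H:3]1[N:4](C)[O:2][CH2:7][C@@:9]1(C)[N+](=O)[O-]`, a saturated ring of five atoms holding O2, N4, C3, C9 and C7.

Reading one drawing against the other shows what has to happen. C3-C9 forms and O2-C7 forms, and these two new bonds close the ring. C3-N4 drops to a single bond, and C9-C7 drops to a single bond as well. At the transition state the reacting atoms form a ring of five atoms, and the arrangement followed here is the endo one.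

That leaves several questions open. How high is the climb? Where on the path does the top lie? Which of the two new bonds has come further there? Do the bonds change in one go, or is there a pause on the way?

Two conventions are needed to follow the path. For the energies, unless something else is named, an energy here is an electronic energy at B3LYP-D3(BJ)/def2-SVP in the gas phase, and a barrier is counted from the complex of the two partners. For the bonds, bond orders are Wiberg bond orders in the IAO basis and charges are IAO charges.

The thing to watch on the way up is the pair of gaps that must close, the one between the two carbons and the one between oxygen and the methylene carbon. On the climb, at 24% of the stretch of the path in which the bonds change the electronic energy at B3LYP-D3(BJ)/def2-SVP in the gas phase is 7.9 kcal/mol above the complex of the two partners, with C3-C9 at 2.70 Å (bond order 0.08), O2-C7 at 2.15 Å (0.22).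

Next, look for the top itself. In the calculation, the transition state comes at 51% of the stretch of the path in which the bonds change, and judged by how far the bond changes have come, the transition state is central. The height of this saddle point comes out as a barrier of 13.8 kcal/mol in electronic energy above the complex of the two partners at B3LYP-D3(BJ)/def2-SVP in the gas phase. A second energy on the same geometry gives a barrier of 16.6 kcal/mol in electronic energy above the complex of the two partners at ωB97M-V/def2-TZVP//B3LYP-D3(BJ)/def2-SVP in the gas phase.

What about the two new bonds at that point? The computed bond orders say that at the transition state, O2-C7 is further along than C3-C9. For each bond there is also a midpoint of its own: O2-C7 reaches half of its change at 47% of the stretch of the path in which the bonds change, while C3-C9 reaches half of its change at 68% of that stretch. As for a pause on the way, along the path the bonds change in one stage.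

What remains is the product end, where the ring is closed and the two gaps have become ordinary ring bonds. The things to check are the two bond lengths and where the energy ends up. The optimised path finishes like this: at 100% of the stretch of the path in which the bonds change the electronic energy at B3LYP-D3(BJ)/def2-SVP in the gas phase is 10.8 kcal/mol below the complex of the two partners, with C3-C9 at 1.68 Å (bond order 0.87), O2-C7 at 1.45 Å (0.94).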